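In `c1c(Oc2nc(Cl)c[n:2]c2)cc(cc1)NC(=O)Nc1noc(c1)C(C)(C)C.C=C[CH2:5][Br:3]>>c1c(Oc2cccc(NC(=O)Nc3noc(c3)C(C)(C)C)c2)nc(Cl)c[n+:2]1[CH2:5]C=C.[Br-:3]` one bond has to be made, N2-C5, and one has to be broken, C5-Br3. As drawn, the step is a displacement of halide from an alkyl halide by a pyridine-type ring nitrogen. On the left, N2 is a nitrogen of the six-membered ring that carries the chlorine and the aryl ether oxygen, and C5 is the methylene carbon of the allyl bromide, bonded to Br3. On the right, N2 carries the allyl group and a formal positive charge, and Br3 stands alone as bromide. The urea link and the tert-butyl group of the substrate appear unchanged on both sides.

One saddle point lies between these two sides, and it can be quoted as several numbers. How high is it? What happens to that height when the kind of energy changes? And from where is it counted?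

To begin, the measure is gas-phase electronic energy, from the separated molecules, if nothing else is said. Both energies and geometries are those of a neural network potential named OrbMol v2. On that footing the step has a 23.5 kcal/mol barrier in electronic energy above the separate molecules. The barrier comes from one initial conformer.

The next question is the kind of energy. In the treatment of low modes after Grimme, each vibration's entropy lies between that of a harmonic oscillator and that of a free rotor, and the softer the vibration, the closer to the rotor, while zero-point energy and enthalpy stay harmonic. The barrier counted from the separate molecules rises by 16.4 kcal/mol once free energy (298 K and 1 atm, Grimme's treatment of low modes) replaces electronic energy. In these terms this step carries a 39.9 kcal/mol barrier in free energy above the separate molecules.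

Now the zero. Two reacting molecules offer two of them: each molecule on its own, or both held as one unit. The second zero gives the step a 32.6 kcal/mol barrier in electronic energy above the complex of both partners. From the complex of both partners the electronic barrier is 9.1 kcal/mol higher than from the separate molecules. In free energy the same zero gives a 35.0 kcal/mol barrier in free energy above the complex of the two partners. The potential imitates ωB97M-V/def2-TZVPD.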